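Student: Which bonds have to be made and broken when `C1=NC[CH2:7][CH2:5][O:1]1>>C(=N/C[CH3:7])/[O+:1]=[CH-:5]` takes place?

Tutor: C7-H5 has to be made, and C5-H5 and C7-C5 have to be broken. A carbon-hydrogen bond forms, a carbon-carbon bond breaks, a carbon-hydrogen bond breaks and a carbon-oxygen single bond becomes a double bond: this step and the other members of its class, steps that start from one molecule, taken from two public data sets and computed anew, share this pattern of bonds. Of a structure only the changing bonds, and which of them have an atom in common, decide on membership; 10 non-hydrogen atoms is the largest member's size.

Take the reactant from its drawing. It is one neutral molecule, a six-membered ring of four carbons, one nitrogen and one oxygen. O1 has two single bonds, one to C5 and one to the ring carbon that bears a single hydrogen and a double bond to the nitrogen. The nitrogen carries a ring methylene group, and that group is joined to C7. C5 carries H5 and one further hydrogen, and its two other neighbours are O1 and C7. C7 carries two hydrogens. H5 and C7 therefore both start out attached to C5. H5 leaves C5 for C7, the carbon at the other end of the bond that breaks, and the ring opens.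

The product is an open chain. C7 now bears three hydrogens, as the methyl end of an ethyl group on the nitrogen. C5 bears one hydrogen and a formal negative charge, and O1 bears a formal positive charge. C5-O1 rises to a double bond.

One level throughout, B3LYP-D3(BJ)/def2-SVP, geometries and harmonic frequencies included; 298.15 K, an ideal gas at 1 atm; in this class one molecule passes through the saddle point; each barrier is taken from the minimum at the reactant end of the path. Zero-point energy, thermal enthalpy and entropy all change on the way up; the first two changes, and minus the temperature times the third, make the electronic barrier a free energy of activation. This step's barrier is 92.1 kcal/mol in electronic energy and 87.0 kcal/mol in free energy: a correction of -5.1 kcal/mol. One molecule keeps its translation and nearly all its rotation: the entropy term alone comes to -0.3 kcal/mol. 199 steps of the class are counted: their median correction is -4.2 kcal/mol, and four of five run from -6.1 kcal/mol to -3.2 kcal/mol; this step's correction lies inside that range. The rule to carry over: electronic barrier less 4.2 kcal/mol gives the barrier in free energy, within 1.9 kcal/mol for at least four in five counted steps. Applied here the rule yields 87.9 kcal/mol, the calculation 87.0 kcal/mol; that leaves 0.9 kcal/mol, which is inside the margin.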